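`O=[C:6]=[CH:7]F.Clc1ccccc1[CH:3]=[O:5]`

On C7 of every member sit one hydrogen atom and the group that varies. C6, its neighbour, is doubly bonded to C7 and to an oxygen atom. The partner is the same throughout, `[O:5]=[CH:3]c1ccccc1Cl`: C3 is its aldehyde carbon, bearing one hydrogen atom and a benzene ring, O5 is its carbonyl oxygen, and a chlorine atom stands on the ring carbon next to the one that carries C3. The fluoro member, `O=[C:6]=[CH:7]F.Clc1ccccc1[CH:3]=[O:5]>>O=[C:6]1[C@@H:7](F)[C@H:3](c2ccccc2Cl)[O:5]1`, shows the change that all four undergo. Two bonds form, C7-C3 and C6-O5. C7-C6 drops to a single bond, and C3-O5 drops to a single bond. The product of each member holds a four-membered ring of three carbon atoms and one oxygen atom, and the varied group ends up on a ring carbon.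

What differs stands directly on a reacting atom. The fluoro member starts from `O=[C:6]=[CH:7]F`, the methyl member from `C[CH:7]=[C:6]=O`, the bromo member from `O=[C:6]=[CH:7]Br` and the chloro member from `O=[C:6]=[CH:7]Cl`. As drawn, the members fall into two groups: three with a halogen atom on C7 (fluoro, bromo, chloro) and one with a carbon atom on C7 (methyl). The varied group lies on the atom that takes up C7-C3, one bond away from C6, the atom that takes up C6-O5. Two questions are open. How high is the barrier for each member, and which other quantity changes along with it from member to member?

Energies are given in electronic energy at ωB97M-V/def2-TZVP//B3LYP-D3(BJ)/def2-SVP in the gas phase, unless something else is named, and a barrier is counted from the separated molecules. How high, then, is the climb to each transition state? In the calculation, in rising order of the barrier in electronic energy above the separated molecules at ωB97M-V/def2-TZVP//B3LYP-D3(BJ)/def2-SVP in the gas phase: the fluoro member, 10.0 kcal/mol; the chloro member, 15.1 kcal/mol; the bromo member, 16.8 kcal/mol; the methyl member, 21.6 kcal/mol. Across the four members the calculation finds a range of 11.6 kcal/mol between the lowest and the highest value of the barrier in electronic energy above the separated molecules at ωB97M-V/def2-TZVP//B3LYP-D3(BJ)/def2-SVP in the gas phase in the series.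

The first quantity to ask about is the reaction energy of each member. On the computed surface, in rising order of the reaction energy in electronic energy between the separate, relaxed molecules of the two sides at ωB97M-V/def2-TZVP//B3LYP-D3(BJ)/def2-SVP in the gas phase: the fluoro member, -44.1 kcal/mol; the chloro member, -37.1 kcal/mol; the bromo member, -35.7 kcal/mol; the methyl member, -34.6 kcal/mol. Does the reaction energy go along with the barrier here? Among the four members, the reaction energy between the separate, relaxed molecules of the two sides rises with the barrier in electronic energy above the separated molecules at ωB97M-V/def2-TZVP//B3LYP-D3(BJ)/def2-SVP in the gas phase.

The geometry of the transition state is the next thing to ask about. How long is each of the two forming bonds there? In the optimised structures, in rising order of the length of C6-O5 at the transition state: the bromo member, 1.61 Å, and the methyl member, 1.62 Å, and the chloro member, 1.64 Å, about the same; the fluoro member, 1.75 Å. For the other forming bond the optimised structures have C7-C3 measuring 2.60 Å at the transition state of the fluoro member and C7-C3 measuring 2.58 Å at the transition state of the methyl member. The remaining two members have C7-C3 measuring 2.57 Å at the transition state of the bromo member and C7-C3 measuring 2.61 Å at the transition state of the chloro member.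

Bond orders are Wiberg bond orders in the IAO basis, at B3LYP-D3(BJ)/def2-SVP. On that scale, how much of the change has happened at each transition state? Here the two forming bonds have made 29% of their change in bond order on average at the transition state of the fluoro member, and the two forming bonds have made 40% of their change in bond order on average at the transition state of the methyl member. For the remaining pair, the two forming bonds have made 39% of their change in bond order on average at the transition state of the bromo member, and the two forming bonds have made 36% of their change in bond order on average at the transition state of the chloro member. Where on the path does each transition state stand? The transition state of the fluoro member is early, and the transition state of the methyl member is central. The transition state of the bromo member is early, and the transition state of the chloro member is early.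

In the methyl, bromo and chloro members, which of the two new bonds has come further? C6-O5 is further along than C7-C3 at the transition state of the methyl member. At the transition state of the bromo member, C6-O5 is further along than C7-C3, and C6-O5 is further along than C7-C3 at the transition state of the chloro member. How evenly do the two forming bonds change? The calculation assigns a synchronicity of 0.60 at the transition state of the fluoro member and a synchronicity of 0.60 at the transition state of the methyl member. The other two members show a synchronicity of 0.55 at the transition state of the bromo member and a synchronicity of 0.54 at the transition state of the chloro member.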